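Start with the drawing: `CO[B:2](OC)[CH2:6]/[CH:5]=[CH:3]/Cl.FC(F)C[CH:7]=[O:9]>>CO[B:2](OC)[O:9][C@H:7](CC(F)F)[C@H:3](Cl)[CH:5]=[CH2:6]`. Boron B2 carries two methoxy groups and sits on C6, the end carbon of a three-carbon chain. C5 and C3 are joined by a double bond, and C3 at the other end carries the chlorine. On the other side, C7 is an aldehyde carbon double-bonded to O9. C7 bears a methylene carbon, and that methylene carbon bears a difluoromethyl group.

As drawn, from left to right, this step is an allylboration of an aldehyde.

Comparing the two sides, C3-C7 forms, B2-O9 forms and C6-B2 breaks. C5-C6 rises to a double bond, C3-C5 drops to a single bond and O9-C7 drops to a single bond. In the transition state the reacting atoms form a ring of six atoms, a boat.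

From the structures one would expect this boat to bring the methoxy groups and the groups on C7 into eclipsing contacts. The forecaster reasoned that the chlorine on C3 would slightly slow the forming carbon-carbon bond. It argued that the difluoromethyl group would make the aldehyde more electrophilic and partly compensate. The forecaster judged that the two methoxy groups would dampen the Lewis acidity of boron and keep the barrier from being very low. For the overall change, the forecaster reasoned that swapping a carbon-boron bond and a carbon-oxygen double bond for a boron-oxygen bond and a carbon-carbon single bond should be strongly downhill. The electron-poor aldehyde was expected to add a little extra driving force.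

To put figures on this, barriers are counted from the separated molecules; unless something else is named they are given in electronic energy, in the gas phase, at ωB97M-V/def2-TZVP//B3LYP-D3(BJ)/def2-SVP. For the boat transition state the calculation gives a barrier in electronic energy above the separated molecules at ωB97M-V/def2-TZVP//B3LYP-D3(BJ)/def2-SVP in the gas phase that comes to 11.5 kcal/mol. On the barrier, the blind forecast of 22.0 kcal/mol for the barrier in electronic energy above the separated molecules at ωB97M-V/def2-TZVP//B3LYP-D3(BJ)/def2-SVP in the gas phase was 10.5 kcal/mol too high.

Corrections to that bare figure come next, one at a time. The first of them brings a barrier in electronic energy with zero-point energy above the separated molecules at ωB97M-V/def2-TZVP//B3LYP-D3(BJ)/def2-SVP in the gas phase that comes to 13.2 kcal/mol. Enthalpy is the next correction. The same saddle point then shows a barrier in enthalpy above the separated molecules at ωB97M-V/def2-TZVP//B3LYP-D3(BJ)/def2-SVP in the gas phase that comes to 12.1 kcal/mol. Free energy comes after that, at first with every mode treated as harmonic. Here the step has a barrier in free energy (harmonic, 1 atm) above the separated molecules at ωB97M-V/def2-TZVP//B3LYP-D3(BJ)/def2-SVP in the gas phase that comes to 29.0 kcal/mol. The low modes can be handled another way. That choice leads to a barrier in free energy (low modes after Grimme, 1 atm) above the separated molecules at ωB97M-V/def2-TZVP//B3LYP-D3(BJ)/def2-SVP in the gas phase that comes to 28.8 kcal/mol.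

The standard state is the last choice. It says at what pressure or concentration each molecule is counted, and a free energy meant for a dissolved reaction is counted at a fixed concentration of each species. The two counterparts on that footing are a barrier in free energy (harmonic, 1 M) above the separated molecules at ωB97M-V/def2-TZVP//B3LYP-D3(BJ)/def2-SVP in the gas phase that comes to 27.1 kcal/mol and a barrier in free energy (low modes after Grimme, 1 M) above the separated molecules at ωB97M-V/def2-TZVP//B3LYP-D3(BJ)/def2-SVP in the gas phase that comes to 26.9 kcal/mol.

The step ends in `C=C[C@@H](Cl)[C@@H](CC(F)F)OB(OC)OC`. Along the path the calculation has a reaction energy in electronic energy between the minima at the two ends of the path at ωB97M-V/def2-TZVP//B3LYP-D3(BJ)/def2-SVP in the gas phase that comes to -35.5 kcal/mol, and beside it stands a reaction energy in electronic energy between the minima at the two ends of the path at B3LYP-D3(BJ)/def2-SVP in the gas phase that comes to -34.7 kcal/mol. The other way of counting brings a reaction energy in electronic energy between the separate, relaxed molecules of the two sides at ωB97M-V/def2-TZVP//B3LYP-D3(BJ)/def2-SVP in the gas phase that comes to -46.3 kcal/mol. The blind forecast of -27.0 kcal/mol for the reaction energy in electronic energy between the separate, relaxed molecules of the two sides at ωB97M-V/def2-TZVP//B3LYP-D3(BJ)/def2-SVP in the gas phase was 19.3 kcal/mol too high.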